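Which of the two molecules on the board pays for this step? Let us write the step out and read it from the left: `Cl[Si:7]Cl.C[SiH:6](C)c1ccccc1F>>C[Si:6](C)(c1ccccc1F)[SiH:7](Cl)Cl`.

As drawn, from left to right, this step is an insertion of a silylene into the Si-H bond of a hydrosilane.

Partner A is `Cl[Si:7]Cl`, which bears Si7, and partner B is `C[SiH:6](C)c1ccccc1F`, which bears H6 and Si6.

Look at the atoms that react. Si7 has two bonds, both to chlorine. Si6 has four: two methyl groups, H6 and an aromatic ring, and that ring bears fluorine on the carbon next to the one attached to Si6. Reading across the arrow, Si7-Si6 forms, Si7-H6 forms, and Si6-H6 breaks. In the product, Si7 has four bonds, two of them to chlorine, one to the former H6 and one to Si6.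

So three bonds are in play at once, and we want to see them at the saddle point. How far apart do these atoms stand there? The optimised structure has a single imaginary frequency of 352i cm-1 and 2.42 Å for Si7-Si6 and 1.66 Å for Si7-H6 and 1.80 Å for Si6-H6 at the transition state. For the bond that breaks, the starting point is an Si6-H6 distance of 1.55 Å at the reactant end of the path. For the bonds that form, the path closes at an Si7-Si6 distance of 2.35 Å at the product end of the path and an Si7-H6 distance of 1.49 Å.

How far has each bond come? The bond orders are of Wiberg's kind, in the IAO basis and the charges are IAO charges, at B3LYP-D3(BJ)/def2-SVP. Si7-Si6 stands at 62% of its change in bond order at the transition state, Si7-H6 stands at 60% of its change in bond order and Si6-H6 stands at 57% of its change in bond order. Comparing the two bonds to H6, at the transition state, Si7-H6 and Si6-H6 are about equally far along. Where does that place the saddle point between the two ends? On average the three forming and breaking bonds stand at 60% of their change in bond order at the transition state, and this is a central transition state. Is there anything on the way to the saddle point that we need to stop at? The path has a single stage.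

Now the energies. From here on, unless the sentence names something else, read every energy as electronic energy at ωB97M-V/def2-TZVP on geometries from B3LYP-D3(BJ)/def2-SVP in the gas phase and every barrier as measured from the complex of the two partners. The calculation gives a 20.4 kcal/mol barrier at ωB97M-V/def2-TZVP//B3LYP-D3(BJ)/def2-SVP in the gas phase, in electronic energy, above the complex of the two partners. The step ends at a reaction energy of -26.6 kcal/mol at ωB97M-V/def2-TZVP//B3LYP-D3(BJ)/def2-SVP in the gas phase, in electronic energy, between the minima at the two ends of the path.

Back to our opening question, and to the electrons. Which partner gives them up? The gap from the HOMO of partner A to the LUMO of partner B at B3LYP-D3(BJ)/def2-SVP, 6.7 eV, is larger than the gap from the HOMO of partner B to the LUMO of partner A at B3LYP-D3(BJ)/def2-SVP, 3.9 eV. In the saddle-point structure, partner B has given up 0.19 e of charge at the transition state, and partner A has taken up 0.19 e of charge at the transition state. On Si7 itself we read 0.47 e on Si7 at the reactant end of the path and then 0.40 e on Si7 at the transition state.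

Which bond carries the motion across the saddle? Of the stretching of the three forming and breaking bonds in the imaginary mode, Si6-H6 makes up 80%.

And what does it cost to bend each partner into shape? The electronic distortion energy of partner A at B3LYP-D3(BJ)/def2-SVP in the gas phase, 0.7 kcal/mol, is smaller than that of partner B, 30.8 kcal/mol. Against that stands an electronic interaction energy of -18.3 kcal/mol between the two distorted partners at the transition state at B3LYP-D3(BJ)/def2-SVP in the gas phase.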